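`C=C/[CH:2]=[C:8](Cl)\[CH:4]=[CH:7]/[CH3:3]>>C=C[CH2:2]/[C:8](Cl)=[CH:4]\[CH:7]=[CH2:3]`

`C=C/[CH:2]=[C:8](c1ccc(C(F)(F)F)cc1)\[CH:4]=[CH:7]/[CH3:3]>>C=C[CH2:2]/[C:8](c1ccc(C(F)(F)F)cc1)=[CH:4]\[CH:7]=[CH2:3]`

The two reactions shown share their class: either one, taken from left to right as drawn, is a [1,5]-sigmatropic hydrogen shift.

The chloro member and the 4-(trifluoromethyl)phenyl member are built on one open chain of seven carbon atoms, with a vinyl group attached to C2 at one end and C3 at the other. On the left-hand side of each reaction, C3 is a methyl carbon that carries H3, C2 is doubly bonded to C8, and C4 is doubly bonded to C7. On the right-hand side, C3 is a terminal methylene carbon, and C2 is a saturated carbon that carries H3 between the vinyl group and C8. The H3-C3 bond is lost and a new H3-C2 bond forms. C3-C7 rises to a double bond, and so does C4-C8. C7-C4 drops to a single bond, and so does C8-C2.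

The one group that is changed stands on C8: a chlorine atom in the chloro member, and an aryl ring bonded through one of its carbons in the 4-(trifluoromethyl)phenyl member. The trifluoromethyl group stands at the ring carbon opposite the one bonded to C8. On both sides the changed group sits on an atom whose bonds change: on the left-hand side C8 has its double bond to C2, and on the right-hand side its double bond to C4. C8 is next to C2, the atom that holds H3 on the right-hand side. C3, which holds H3 on the left-hand side, lies three bonds from C8.

Reaction energies are ranked with their signs, the more negative being the lower, and not ranked at 1.0 kcal/mol or less apart; right-hand side less left-hand side, taken between the reactant and the product, each at its lowest located minimum: that is either member's reaction energy; the level B3LYP-D3(BJ)/def2-SVP and the gas phase are common to the four reaction energies; the four numbers rest on the structures optimised at B3LYP-D3(BJ)/def2-SVP, on which the harmonic frequencies are computed at the same level; in the free energies the temperature is 298.15 K and each molecule is an ideal gas at 1 atm.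

The chloro member's reaction energy in electronic energy amounts to 4.6 kcal/mol, the 4-(trifluoromethyl)phenyl member's to 5.4 kcal/mol; the two differ by 0.8 kcal/mol: too close to call.

The reaction energies in free energy are 4.1 kcal/mol (the chloro member) and 5.2 kcal/mol (the 4-(trifluoromethyl)phenyl member): a difference of 1.1 kcal/mol, and the chloro member lies lower.

The difference, the 4-(trifluoromethyl)phenyl member's reaction energy less the chloro member's, is what a formal exchange would cost or give: the 4-(trifluoromethyl)phenyl member's reaction forwards together with the chloro member's backwards.

As the kind of energy changes, the chloro member's reaction energy shifts by -0.5 kcal/mol, the 4-(trifluoromethyl)phenyl member's by -0.2 kcal/mol: the difference goes from +0.8 kcal/mol to +1.1 kcal/mol, a change of 0.3 kcal/mol.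

In this class, where 146 pairs of 105 reactions are counted, one reaction energy shifts by 0.4 kcal/mol and a pair's difference by 0.4 kcal/mol (median sizes); in eight pairs out of ten the difference changes by 0.8 kcal/mol at most; a lower member can be named in electronic energy in 81 pairs: in free energy the same member is lower in 66, the other in none, and the call is too close in 15; this pair is one of the pairs counted for the class.

Given a further pair from this class, the difference in free energy can be put equal to the one in electronic energy, a rule that is off by 0.8 kcal/mol or less eight times out of ten; in 66 of the 81 ranked pairs the lower member stays the same; here the difference is no steadier than a single reaction energy, whose median shift is 0.4 kcal/mol against 0.4 kcal/mol; whether the harmonic treatment is right in itself, these counts do not say.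

For this pair the rule is off by 0.3 kcal/mol, a miss within the 0.8 kcal/mol that covers eight pairs in ten; and a ranking is possible in free energy (the chloro member lower) but not in electronic energy.

How often such an estimate holds was counted on some computed cases of the class; for further cases it may hold less often.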